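The reactant `C[c:5]1[cH:8][n:2][cH:3][o:6]1` is a five-membered ring holding one oxygen, O6, and one nitrogen, N2. A methyl group sits on C5, which is bonded to O6 and to C8. The atom C8 carries the hydrogen H8 and is bonded to N2. Between N2 and O6 stands C3, which bears a hydrogen of its own. The product `C[CH:5]=[C:8]=[N:2][CH:3]=[O:6]` is an open chain: the methyl-bearing C5 now holds the former H8, C8 stands between two double bonds, and C3 with O6 makes up a formyl group on N2. Read from the drawn structures, C5-O6 breaks, C8-H8 breaks, and C5-H8 forms. No second molecule takes part. In labelled form the step is `C[c:5]1[o:6][cH:3][n:2][cH:8]1>>C[CH:5]=[C:8]=[N:2][CH:3]=[O:6]`.

From the structures alone the forecaster expected a costly step. The forecaster reasoned that the stabilisation of the conjugated ring would be given up, that a ring bond between carbon and oxygen would have to be cleaved, and that a hydrogen would have to cross between two neighbouring carbons through a three-centre arrangement. On the sequence, the forecaster argued that the ring should open before the hydrogen moves, because the departure of oxygen would create the electron deficiency at C5 that would then pull H8 across. The forecaster thought that the methyl group would support that deficiency. The forecaster concluded that the hydrogen transfer would complete toward the end, that the transition state would therefore be late, and that the path would run in two stages through one saddle point.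

Two conventions are needed to follow the path. For the energies, unless something else is named, an energy here is an electronic energy at B3LYP-D3(BJ)/def2-SVP in the gas phase, and a barrier is counted from the minimum at the reactant end of the path. For the bonds, by bond order is meant the Wiberg bond order in the IAO basis.

The place to look at the start of the stretch is the ring bond from C5 to oxygen and the position of H8 on C8: at 1% of the stretch of the path in which the bonds change the electronic energy at B3LYP-D3(BJ)/def2-SVP in the gas phase is 20.8 kcal/mol above the minimum at the reactant end of the path, with C5-H8 at 2.17 Å (bond order 0.00), C8-H8 at 1.09 Å (0.93), C5-O6 at 1.62 Å (0.93).

What to look at next is the same set of three contacts close to the top of the profile, with attention to where H8 stands between its two carbons. There, at 75% of that stretch the energy is 81.6 kcal/mol, with C5-H8 at 1.63 Å (bond order 0.21), C8-H8 at 1.17 Å (0.66), C5-O6 at 2.98 Å (0.11).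

Where along this stretch does the saddle point lie? In the calculation, the transition state comes at 78% of the stretch of the path in which the bonds change. The reacting atoms there form a ring of six atoms. The climb to it comes out as a barrier of 81.9 kcal/mol in electronic energy above the minimum at the reactant end of the path at B3LYP-D3(BJ)/def2-SVP in the gas phase. A single-point energy on the same geometry yields a barrier of 83.7 kcal/mol in electronic energy above the minimum at the reactant end of the path at ωB97M-V/def2-TZVP//B3LYP-D3(BJ)/def2-SVP in the gas phase.

Do the bonds change one after the other? For the ring bond, C5-O6 reaches half of its change at 29% of the stretch of the path in which the bonds change. For the bond that receives the hydrogen, C5-H8 reaches half of its change at 84% of that stretch.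

What remains is to set the forecast against these results. On the height of the climb, the blind forecast of 74.0 kcal/mol for the barrier in electronic energy above the minimum at the reactant end of the path at B3LYP-D3(BJ)/def2-SVP in the gas phase came out 7.9 kcal/mol too low. Concerning the sequence, the blind forecast that C5-O6 would change before C5-H8 along the path holds: along the path C5-O6 changes before C5-H8. The forecast that the transition state would be late does not hold: judged by how far the bond changes have come, the transition state is central. As to the form of the path, the forecast that the path would run in two stages does not hold: the path has a single stage.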